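What happens to the barrier for adding acetic acid to a carbodiimide when the cyclopropyl groups on nitrogen are replaced by trifluoromethyl groups?

Start with the drawing. The trifluoromethyl reaction is `FC(F)(F)[N:4]=[C:8]=[N:1]C(F)(F)F.C[C:10](=[O:5])[OH:9]>>C[C:10]([O:5]/[C:8]([NH:4]C(F)(F)F)=[N:1]\C(F)(F)F)=[O:9]`. The cyclopropyl partner is `[C:8](=NC1CC1)=[N:4]C1CC1`, and the acid `C[C:10](=[O:5])[OH:9]` is common to both reactions. The central carbon C8 has a nitrogen on each side, and each nitrogen carries one copy of the group that varies. Two bonds form and one breaks: N4-H9 forms, C8-O5 forms and O9-H9 breaks. In the same step, C10-O9 rises to a double bond, while O5-C10 and N4-C8 each drop to a single bond. The group therefore sits directly on N4, an atom that gains a bond, and next to C8, another atom that gains one.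

The forecaster reasoned that the trifluoromethyl group would withdraw electrons strongly and pull the nitrogen lone pairs away from C8. It expected C8 to become a much better acceptor for O5. The forecaster thought the cyclopropyl group would be a mild donor and would make C8 less electrophilic. It expected N4 to lose basicity with the trifluoromethyl group, which should slow the transfer of the proton. The forecaster judged that the bond to carbon would set the height of the barrier. The forecaster concluded that the activation of C8 would outweigh the loss of basicity at N4. It expected the trifluoromethyl member to have the lower barrier, and it guessed a size for the gap.

The convention first: barriers are counted from the separated molecules; unless something else is named they are given in electronic energy, in the gas phase, at ωB97M-V/def2-TZVP//B3LYP-D3(BJ)/def2-SVP. The blind forecast that the trifluoromethyl member would have the lower barrier holds: the barrier in electronic energy above the separated molecules at ωB97M-V/def2-TZVP//B3LYP-D3(BJ)/def2-SVP in the gas phase for the cyclopropyl member, 7.5 kcal/mol, is higher than that for the trifluoromethyl member, 5.1 kcal/mol. Concerning the size of the gap, the blind forecast of 3.0 kcal/mol for the gap by which the trifluoromethyl member would lie below the other, both barriers taken in electronic energy above the separated molecules at ωB97M-V/def2-TZVP//B3LYP-D3(BJ)/def2-SVP in the gas phase, came out 0.6 kcal/mol too large, which counts as a hit. In the calculation, the barrier in electronic energy above the separated molecules at ωB97M-V/def2-TZVP//B3LYP-D3(BJ)/def2-SVP in the gas phase of the trifluoromethyl member lies 2.4 kcal/mol below that of the cyclopropyl member. For comparison, the barrier in electronic energy above the separated molecules at B3LYP-D3(BJ)/def2-SVP in the gas phase for the cyclopropyl member, 1.1 kcal/mol, is higher than that for the trifluoromethyl member, -0.1 kcal/mol.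

Now for the two transition states. By bond order is meant the Wiberg bond order in the IAO basis, by charge the IAO charge, at B3LYP-D3(BJ)/def2-SVP. How far has each member come overall? The mean share of their change in bond order that the three forming and breaking bonds have made at the transition state of the trifluoromethyl member, 28%, is smaller than that at the transition state of the cyclopropyl member, 51%. The transition state of the trifluoromethyl member is early, and the transition state of the cyclopropyl member is central.

The group stands on N4. The next bonds to ask about are N4-H9 and O9-H9, the two bonds of H9. At the transition state of the trifluoromethyl member, O9-H9 and N4-H9 are about equally far along, and at the transition state of the cyclopropyl member, O9-H9 and N4-H9 are about equally far along.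

C8 stands beside N4. The bond to ask about there is C8-O5. At the transition state of the trifluoromethyl member, C8-O5 is further along than N4-H9, and at the transition state of the trifluoromethyl member, C8-O5 is further along than O9-H9. Turning to the cyclopropyl member, at the transition state of the cyclopropyl member, C8-O5 is less advanced than N4-H9, and at the transition state of the cyclopropyl member, C8-O5 is less advanced than O9-H9.

How evenly do the three bonds change? The synchronicity at the transition state of the cyclopropyl member, 0.73, and that at the transition state of the trifluoromethyl member, 0.77, are about the same. Where the step ends, the reaction energy in electronic energy between the separate, relaxed molecules of the two sides at ωB97M-V/def2-TZVP//B3LYP-D3(BJ)/def2-SVP in the gas phase for the cyclopropyl member, -18.8 kcal/mol, is higher than that for the trifluoromethyl member, -22.2 kcal/mol.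

What about the charges on the two atoms that gain a bond? The charge on N4 at the transition state of the trifluoromethyl member, -0.43 e, is more negative than that at the transition state of the cyclopropyl member, -0.31 e, and the charge on C8 at the transition state of the trifluoromethyl member, 0.46 e, is more positive than that at the transition state of the cyclopropyl member, 0.40 e. And on the two oxygens of the acid? The charge on O5 at the transition state of the cyclopropyl member, -0.55 e, is more negative than that at the transition state of the trifluoromethyl member, -0.39 e, and the charge on O9 at the transition state of the cyclopropyl member, -0.52 e, is more negative than that at the transition state of the trifluoromethyl member, -0.42 e.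

Does the charge on O9 at the transition state go along with the barrier in this pair?

In this pair the lower barrier in electronic energy above the separated molecules at ωB97M-V/def2-TZVP//B3LYP-D3(BJ)/def2-SVP in the gas phase goes with the less negative charge on O9 at the transition state.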